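Bonds first. In `N#Cc1cccc([N:1]=[N+:8]=[N-:2])c1.CS(=O)(=O)/[CH:6]=[CH:7]/C>>CS(=O)(=O)[C@@H:6]1[N:2]=[N:8][N:1](c2cccc(C#N)c2)[C@H:7]1C` I have to make two bonds, N1-C7 and N2-C6. That is my whole list of new bonds, and I commit to it. I take the azide chain now. N1 carries the aryl ring, and that ring holds a cyano group in the meta position. N8 stands in the middle of the chain and has the formal plus charge. N2 is the terminal nitrogen and has the formal minus charge. Now the alkene. C6 carries the methylsulfonyl group and one hydrogen. C7 carries a methyl group and one hydrogen. C7-C6 is drawn double, and it drops to a single bond. N1-N8 drops to a single bond as well. N8-N2 is drawn double on both sides, so I give it no word of change. The aryl ring and the cyano group stay as drawn. So does the methylsulfonyl group. The new ring has five atoms: N1, N8, N2, C6 and C7. N1 ends up bonded to N8, C7 and the aryl ring. C6 ends up bonded to N2, C7 and sulfur.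

As drawn, from left to right, this step is a 1,3-dipolar cycloaddition of an azide to an alkene.

Now I need numbers. Here the level is B3LYP-D3(BJ)/def2-SVP in the gas phase, energies are told in electronic energy and a barrier is measured from the complex of the two partners, save where something else is named. The bond orders are of Wiberg's kind, in the IAO basis. I go along the path and keep my eye on N1 and C7, and on N2 and C6. At 24% of the stretch of the path in which the bonds change, the electronic energy at B3LYP-D3(BJ)/def2-SVP in the gas phase is 17.0 kcal/mol above the complex of the two partners, with N1-C7 at 2.30 Å (bond order 0.16), N2-C6 at 2.38 Å (0.15).

I want to place the top of the climb. Where does the transition state lie? 43% of the stretch of the path in which the bonds change lies before the transition state. The calculation puts that saddle point at a barrier of 20.0 kcal/mol in electronic energy above the complex of the two partners at B3LYP-D3(BJ)/def2-SVP in the gas phase. Beside it stands a barrier of 23.6 kcal/mol in electronic energy above the complex of the two partners at ωB97M-V/def2-TZVP//B3LYP-D3(BJ)/def2-SVP in the gas phase. How far have the two forming bonds come there? The two forming bonds have made 35% of their change in bond order at the transition state, on average: by that measure (under 40% early, over 60% late) it is early; where it lies on the way, in per cent of the stretch, is another measure. Which of N1-C7 and N2-C6 has come further at that point? N1-C7 and N2-C6 are about equally far along at the transition state.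

Next I settle the sequence. Do N1-C7 and N2-C6 change together, or one after the other? Along the path N1-C7 and N2-C6 change together. In numbers, N1-C7 reaches half of its change at 54% of the stretch of the path in which the bonds change, and N2-C6 reaches half of its change at 55% of that stretch. Along the path the bonds change in one stage.

I go on along the path and stay with N1-C7 and N2-C6. At 50% of the stretch of the path in which the bonds change, the electronic energy at B3LYP-D3(BJ)/def2-SVP in the gas phase is 19.5 kcal/mol above the complex of the two partners, with N1-C7 at 2.05 Å (bond order 0.42), N2-C6 at 2.09 Å (0.44). At 50% of that stretch the path is not yet at its end: the energy there lies 40.7 kcal/mol above the minimum at the product end of the path. The whole step has a reaction energy that comes to -21.2 kcal/mol in electronic energy between the minima at the two ends of the path at B3LYP-D3(BJ)/def2-SVP in the gas phase.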